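How high is the barrier of this sulfinate step, and how far does that number depend on the level of theory?

Start with the bonds that have to be made and broken in `C[C:5](C)=[CH:8][CH2:4][O:6][S@:9](=O)c1cccc(F)c1>>C[C:5](C)([CH:8]=[CH2:4])[S:9](=O)(c1cccc(F)c1)=[O:6]`: C5-S9 forms and C4-O6 breaks. The step drawn here, read from left to right, is a [2,3] rearrangement of an allyl sulfinate to an allyl sulfone.

Now read the two structures slowly. On the left, O6 links the methylene carbon C4 to the sulfur atom S9, and C5, with its two methyl groups, is joined to C8 by a double bond. On the right, S9 sits on C5, and C5 still carries both methyl groups. The sulfur atom keeps its other oxygen and its fluorophenyl ring throughout. Three further bonds change as drawn: C5-C8 drops to a single bond, C8-C4 rises to a double bond, and O6-S9 rises to a double bond. At the saddle point the reacting atoms form a ring of five atoms: C5, C8, C4, O6 and S9.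

The saddle point and the minima on both sides were optimised at B3LYP-D3(BJ)/def2-SVP. Every other level here is a single point on those structures. Three questions are open. How high is the barrier at each level? What does going to each other level do to it? What sign does the reaction energy carry at each level?

Unless something else is named, an energy here is an electronic energy at B3LYP-D3(BJ)/def2-SVP in the gas phase and a barrier is counted from the reactant at its lowest located minimum.

Take the shifts one level at a time, with the barriers behind them. The first single point comes now. From B3LYP-D3(BJ)/def2-SVP to B3LYP/6-31G(d)//B3LYP-D3(BJ)/def2-SVP the barrier, counted from the reactant at its lowest located minimum, falls by 2.9 kcal/mol; both barriers are in electronic energy in the gas phase.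

Next, the dispersion term alone. At B3LYP-D3(BJ)/def2-SVP, in electronic energy, the D3(BJ) dispersion term raises the barrier, counted from the reactant at its lowest located minimum, by 1.6 kcal/mol.

Then the basis set changes and the dispersion term stays. From B3LYP-D3(BJ)/def2-SVP to B3LYP-D3(BJ)/def2-TZVP//B3LYP-D3(BJ)/def2-SVP the barrier, counted from the reactant at its lowest located minimum, falls by 7.0 kcal/mol; both barriers are in electronic energy in the gas phase.

One single point remains. From B3LYP-D3(BJ)/def2-SVP to PBE0-D3(BJ)/def2-TZVP//B3LYP-D3(BJ)/def2-SVP the barrier, counted from the reactant at its lowest located minimum, falls by 5.3 kcal/mol; both barriers are in electronic energy in the gas phase.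

Now the barriers themselves, in the same order of levels. Starting from the geometry's own level, the step has a barrier that comes to 35.7 kcal/mol above the reactant at its lowest located minimum, in electronic energy at B3LYP-D3(BJ)/def2-SVP in the gas phase. Next comes a barrier that comes to 32.8 kcal/mol above the reactant at its lowest located minimum, in electronic energy at B3LYP/6-31G(d)//B3LYP-D3(BJ)/def2-SVP in the gas phase. The calculation then has a barrier that comes to 34.1 kcal/mol above the reactant at its lowest located minimum, in electronic energy at B3LYP/def2-SVP//B3LYP-D3(BJ)/def2-SVP in the gas phase. After that stands a barrier that comes to 28.7 kcal/mol above the reactant at its lowest located minimum, in electronic energy at B3LYP-D3(BJ)/def2-TZVP//B3LYP-D3(BJ)/def2-SVP in the gas phase. The list closes with a barrier that comes to 30.4 kcal/mol above the reactant at its lowest located minimum, in electronic energy at PBE0-D3(BJ)/def2-TZVP//B3LYP-D3(BJ)/def2-SVP in the gas phase.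

That leaves the product, set against the reactant in the same order. For the step as drawn, the calculation has a reaction energy that comes to 5.7 kcal/mol between the reactant and the product, each at its lowest located minimum, in electronic energy at B3LYP-D3(BJ)/def2-SVP in the gas phase. Next comes a reaction energy that comes to 3.6 kcal/mol between the reactant and the product, each at its lowest located minimum, in electronic energy at B3LYP/6-31G(d)//B3LYP-D3(BJ)/def2-SVP in the gas phase. Then stands a reaction energy that comes to 6.6 kcal/mol between the reactant and the product, each at its lowest located minimum, in electronic energy at B3LYP/def2-SVP//B3LYP-D3(BJ)/def2-SVP in the gas phase. The triple-zeta single points come now, with a reaction energy that comes to -7.0 kcal/mol between the reactant and the product, each at its lowest located minimum, in electronic energy at B3LYP-D3(BJ)/def2-TZVP//B3LYP-D3(BJ)/def2-SVP in the gas phase. The list closes with a reaction energy that comes to -10.1 kcal/mol between the reactant and the product, each at its lowest located minimum, in electronic energy at PBE0-D3(BJ)/def2-TZVP//B3LYP-D3(BJ)/def2-SVP in the gas phase.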